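Notes to self, reaction as drawn: `Cc1ccc([C:9]2=[CH:2][CH:5]=[CH:4][C@@:7]2(C)[CH:8]=O)cc1>>Cc1ccc([C:9]2=[C:7](C)[C@H:4]([CH:8]=O)[CH:5]=[CH:2]2)cc1`. The ring has five members, in the order C9, C2, C5, C4, C7. C7 is the saturated ring carbon: it carries a methyl group and the formyl group, whose carbon is C8. Its two ring neighbours are C9 and C4. C9 carries the para-methylphenyl group, and C4 carries a single hydrogen. C2 and C5 carry one hydrogen each and link C9 to C4 the long way round. So the two carbons that trade the formyl group, C7 and C4, are direct neighbours. On the product side C4 holds both the formyl group and its hydrogen, and C7 holds the methyl group as a ring carbon of a double bond.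

As drawn, from left to right, this step is a [1,5]-sigmatropic shift of an acyl group around a cyclopentadiene ring.

Reading the drawing bond by bond: C8-C4 forms and C8-C7 breaks. The ring double bonds move as well: C2-C9 and C4-C5 drop to single bonds, C7-C9 and C5-C2 rise to double bonds. The stereocentre passes from C7 to C4.

For the numbers, barriers are counted from the minimum at the reactant end of the path; unless something else is named they are given in electronic energy, in the gas phase, at B3LYP-D3(BJ)/def2-SVP. Throughout, by bond order is meant the Wiberg bond order in the IAO basis. Open now are the place of the transition state, the height of the climb, and the way the two bonds at C8 share the change.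

Look at C8 and its distances to C7 and C4: at 26% of the stretch of the path in which the bonds change the electronic energy at B3LYP-D3(BJ)/def2-SVP in the gas phase is 9.7 kcal/mol above the minimum at the reactant end of the path, with C8-C4 at 2.05 Å (bond order 0.20), C8-C7 at 1.66 Å (0.75).

Where does the transition state lie? The transition state lies at 40% of the stretch of the path in which the bonds change, and judged by how far the bond changes have come, the transition state is central.

How high is that saddle point? The calculation puts the climb at a barrier of 15.3 kcal/mol in electronic energy above the minimum at the reactant end of the path at B3LYP-D3(BJ)/def2-SVP in the gas phase. Right beside it stands a barrier of 15.4 kcal/mol in electronic energy above the minimum at the reactant end of the path at ωB97M-V/def2-TZVP//B3LYP-D3(BJ)/def2-SVP in the gas phase.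

Do C8-C7 and C8-C4 change one after the other, or together? Along the path C8-C7 and C8-C4 change together. Along the path the bonds change in one stage.

Then C8 once more, with C4 and C7: at 99% of the stretch of the path in which the bonds change the electronic energy at B3LYP-D3(BJ)/def2-SVP in the gas phase is 3.7 kcal/mol above the minimum at the reactant end of the path, with C8-C4 at 1.56 Å (bond order 0.89), C8-C7 at 2.27 Å (0.08).

At 99% of that stretch the path is not yet at its end: the energy there lies 2.4 kcal/mol above the minimum at the product end of the path. In the calculation the step carries a 1.3 kcal/mol reaction energy in electronic energy between the minima at the two ends of the path at B3LYP-D3(BJ)/def2-SVP in the gas phase.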